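`Clc1ccccc1-c1ccc([C:3]2=[CH:2][C:6](=[O:9])[C:5](=[O:7])[O:8]2)cc1`

Notes to self, reading the drawing. C3 carries a para-disubstituted benzene ring, and the far position of that ring holds an ortho-chlorophenyl group. C2, next door, bears one hydrogen. C6 carries the ketone oxygen O9, and C5 carries the carbonyl oxygen O7 and is bonded to the ring oxygen O8. The reaction as drawn is `Clc1ccccc1-c1ccc([C:3]2=[CH:2][C:6](=[O:9])[C:5](=[O:7])[O:8]2)cc1>>Clc1ccccc1-c1ccc([C:3]([CH:2]=[C:6]=[O:9])=[O:8])cc1.[C-:5]#[O+:7]`. As drawn, from left to right, this step is a loss of carbon monoxide from a furan-2,3-dione to an alpha-oxoketene.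

The reactant is one five-membered ring of four carbons and one oxygen, with two adjacent carbonyl groups and one carbon-carbon double bond. Walking round it: C3, C2, C6, C5, O8, and back to C3. The double bond lies between C3 and C2, so the aryl-bearing carbon is an alkene carbon joined to the ring oxygen. C5 stands between O8 and C6, held in the ring by exactly those two single bonds. Those are the two bonds that break: O8-C5 and C5-C6. C5 leaves with O7 alone, as carbon monoxide, and C5-O7 rises to a triple bond. The ring opens with that loss, and what stays is one chain running from the aryl group through C3 and C2 to C6. Along that chain O8-C3 rises to a double bond, C2-C3 drops to a single bond and C6-C2 rises to a double bond. O9-C6 is drawn double on both sides. In the product C3 bears the aryl group and O8 as a ketone oxygen, C2 still bears its hydrogen, and C6 is the middle carbon of a ketene, double-bonded to both C2 and O9.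

Both barriers are electronic energies in the gas phase, counted from the reactant at its lowest located minimum, on geometries from B3LYP-D3(BJ)/def2-SVP. -3.1 kcal/mol: by so much this step's barrier moves from B3LYP-D3(BJ)/def2-SVP, 28.8 kcal/mol, to B3LYP-D3(BJ)/def2-TZVP, 25.7 kcal/mol. Eight of ten of the 219 steps of its class computed alike show a move between -4.3 kcal/mol and -2.9 kcal/mol, with a median of -3.4 kcal/mol: this step lies inside that span. The barrier at B3LYP-D3(BJ)/def2-SVP with the class's median added came within 0.9 kcal/mol of the barrier at B3LYP-D3(BJ)/def2-TZVP in eight of ten or more of these steps: allow for as much on a next step of the class. For this step the sum is 25.4 kcal/mol and the barrier at B3LYP-D3(BJ)/def2-TZVP 25.7 kcal/mol: 0.3 kcal/mol apart, within the allowance.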